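`C[c:3]1[n:1][n:2](-c2cccc([N+](=O)[O-])c2)[c:9](=O)[o:8]1`

Bonds C3-O8 and N2-C9 are the ones at stake in `C[c:3]1[n:1][n:2](-c2cccc([N+](=O)[O-])c2)[c:9](=O)[o:8]1>>C[C:3]#[N+:1][N-:2]c1cccc([N+](=O)[O-])c1.O=[C:9]=[O:8]`. The step drawn here, read from left to right, is a loss of carbon dioxide from a 1,3,4-oxadiazol-2(3H)-one to a nitrile imine. The reactant is a five-membered ring built from C3, N1, N2, C9 and O8. C3 carries a methyl group and is joined to N1 by a double bond and to O8 by a single bond. N2 carries a phenyl ring with a nitro group in the meta position. C9 is a carbonyl carbon, bonded to an exocyclic oxygen as well as to N2 and O8. The bonds C3-O8 and N2-C9 both break, and no new bond forms between any two atoms. Two molecules result. One is carbon dioxide, made up of C9, O8 and the exocyclic oxygen, and in it C9-O8 rises to a double bond. The other is the nitrile imine, an open chain of C3, N1 and N2, with C3-N1 drawn as a triple bond. N1 bears a formal positive charge and N2 a formal negative charge, while both atoms are uncharged as drawn in the reactant. N2 has three bonded partners in the reactant and two in the nitrile imine, N1 and the aryl carbon. O8 has two bonded partners in the reactant, C3 and C9, and one in carbon dioxide, C9. The zero of every barrier is the reactant at its lowest located minimum; one level serves throughout, B3LYP-D3(BJ)/def2-SVP, and the energies are electronic; a solvent model enters by single points alone, on the geometries optimised in the gas phase. The barrier of this step is 53.0 kcal/mol in the gas phase, 51.0 kcal/mol in a conductor-like polarizable continuum model of toluene; that makes a shift of -2.0 kcal/mol. With 111 steps of this class counted, the shift of the barrier has -2.1 kcal/mol as its median and -2.8 kcal/mol to -1.4 kcal/mol as the span of eight in ten; this step, itself counted, lies within that span. Turning to a further step of this class, to get the barrier in the conductor-like model of toluene, take 2.1 kcal/mol off the one in the gas phase, the margin being 0.7 kcal/mol, the farthest that the span runs from its median; no error of a continuum model is in that margin, only the spread of the shift. Taking this step as the case, 53.0 kcal/mol less 2.1 kcal/mol is 50.9 kcal/mol; the barrier computed in the conductor-like model of toluene is 51.0 kcal/mol, and that leaves 0.1 kcal/mol, inside the margin; had nothing been taken off, 2.0 kcal/mol would lie between the two.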